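`C[C:5](=[O:6])[N:4](C)[Si:2](C)(C)c1ccoc1>>C/[C:5]([O:6][Si:2](C)(C)c1ccoc1)=[N:4]\C`

`C[C:5](=[O:6])[N:4](C)[Si:2](C)(C)c1ccco1>>C/[C:5]([O:6][Si:2](C)(C)c1ccco1)=[N:4]\C`

The two reactions shown share their class: either one, taken from left to right as drawn, is a 1,3-shift of a silyl group from nitrogen to oxygen.

Both members share one reacting frame, and the labels Si2, N4, C5 and O6 mark the same atoms in each. On the left-hand side stands an amide: C5 carries a methyl group and a double bond to O6, and N4, bound to C5, carries a methyl group and the silicon atom Si2. Si2 bears two methyl groups and a furyl ring. On the right-hand side stands an isomer with Si2 on O6. That side has the new Si2-O6 bond, and the Si2-N4 bond is gone. N4-C5 rises to a double bond, and C5-O6 drops to a single bond. The one group changed from member to member is the furyl group on Si2. In the 3-furyl member, the ring carbon bound to silicon has two ring carbons as neighbours, and one of these is bound to the ring oxygen. In the 2-furyl member, the ring carbon bound to silicon is itself bound to the ring oxygen. On both sides of each reaction the group sits on Si2, an atom whose bonds change, and N4, C5 and O6 lie further off.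

The level B3LYP-D3(BJ)/def2-SVP and electronic energy are common to the four reaction energies; a reaction energy is, for both members, the difference between the reactant and the product, each at its lowest located minimum, left-hand side subtracted from right-hand side; the structures of reactants and products were optimised once, in the gas phase, and both media use them; reaction energies are ranked with their signs, the more negative being the lower, and not ranked at 1.0 kcal/mol or less apart.

In the gas phase the reaction energy of the 3-furyl member is 4.6 kcal/mol and that of the 2-furyl member 5.8 kcal/mol; the 3-furyl member's reaction energy is the lower of the two, by 1.2 kcal/mol.

The 3-furyl member's reaction energy in a conductor-like polarizable continuum model of acetonitrile amounts to 6.6 kcal/mol, the 2-furyl member's to 7.6 kcal/mol; the two differ by 1.0 kcal/mol: too close to call.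

On paper, the 2-furyl member's reaction forwards and the 3-furyl member's backwards add up to an exchange, whose energy is the 2-furyl member's reaction energy less the 3-furyl member's.

The shifts from the gas phase to the conductor-like model of acetonitrile are +2.0 kcal/mol (the 3-furyl member) and +1.8 kcal/mol (the 2-furyl member); with its sign, the difference is +1.2 kcal/mol before and +1.0 kcal/mol after the change, 0.2 kcal/mol apart.

For this class the count runs over 216 pairs, which draw on 160 reactions: a reaction energy shifts by 2.0 kcal/mol in the median, a difference by 0.4 kcal/mol (sizes only); eight in ten differences change by 0.6 kcal/mol at most; for the 95 pairs that can be ranked in the gas phase, the ranking in the conductor-like model of acetonitrile is the same in 68, reversed in none and too close to call in 27; that count includes this pair.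

In the case of one more pair from this class, no correction is applied: the difference in the gas phase is taken over in the conductor-like model of acetonitrile, and eight times out of ten that misses by 0.6 kcal/mol or less; the ranking is kept in 68 of 95 ranked pairs; single reaction energies are shifted at least twice as much, 2.0 kcal/mol against 0.4 kcal/mol in the median; the 0.6 kcal/mol reflects how the differences scatter, not how accurate the continuum model is.

In this pair the difference changes by 0.2 kcal/mol, within the rule's 0.6 kcal/mol; the 3-furyl member lies lower in the gas phase, while in the conductor-like model of acetonitrile no lower member can be named.

How often such an estimate holds was counted on some computed cases of the class; for further cases it may hold less often.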